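The first molecule is `CC(C)/[CH:4]=[S+:9]/[O-:7]`. Its carbon C4 carries a hydrogen and an isopropyl group and is double-bonded to the sulfur S9. S9 in turn carries the oxygen O7, drawn with a negative charge against the positive charge on sulfur. The second molecule is the terminal alkyne `CCOC(=O)C[C:8]#[CH:6]`. Here C6 carries a hydrogen, while C8 carries a methylene that leads on to an ethyl ester group. The reacting ends of the first molecule are C4 and O7, and those of the second are the two alkyne carbons, so two bonds must form and a five-membered ring closes around S9.

There are two ways to pair those ends. On the substituted carbon at carbon path, `CC(C)/[CH:4]=[S+:9]/[O-:7].CCOC(=O)C[C:8]#[CH:6]>>CCOC(=O)C[C:8]1=[CH:6][O:7][S:9][C@H:4]1C(C)C`, C4-C8 and O7-C6 form, and the ring carbon with the isopropyl group ends up bonded to the ring carbon with the ester arm. On the substituted carbon at oxygen path, `CC(C)/[CH:4]=[S+:9]/[O-:7].CCOC(=O)C[C:8]#[CH:6]>>CCOC(=O)C[C:8]1=[CH:6][C@@H:4](C(C)C)[S:9][O:7]1`, C4-C6 and O7-C8 form, and the ester arm ends up on the ring carbon bonded to O7. In both products C4-S9 drops to a single bond, and the alkyne carbons end up joined by a ring double bond.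

The forecaster reasoned that the isopropyl group on C4 would run into the ester arm if C4 bonded to C8. It expected that the small O7 would take the substituted C8 with less trouble. The forecaster also reasoned that C4 would be the electron-poor end of its molecule. It thought that the alkyl arm would push electron density out to the terminal C6. Pairing C4 with C6 should then be the better match of orbitals. The forecaster judged that the ester, set off by the methylene, would leave this polarity alone. The forecaster expected that the substituted carbon at oxygen path would have the lower barrier, and it guessed a figure for the gap.

Unless something else is named, an energy here is an electronic energy at ωB97M-V/def2-TZVP on geometries from B3LYP-D3(BJ)/def2-SVP in the gas phase, and a barrier is counted from the separated molecules. On the two barriers, the blind forecast that the substituted carbon at oxygen path would have the lower barrier holds: the barrier in electronic energy above the separated molecules at ωB97M-V/def2-TZVP//B3LYP-D3(BJ)/def2-SVP in the gas phase on the substituted carbon at carbon path, 20.6 kcal/mol, is higher than that on the substituted carbon at oxygen path, 18.9 kcal/mol. The blind forecast of 2.5 kcal/mol for the gap by which the substituted carbon at oxygen path would lie below the other, both barriers taken in electronic energy above the separated molecules at ωB97M-V/def2-TZVP//B3LYP-D3(BJ)/def2-SVP in the gas phase, came out 0.8 kcal/mol too large, which counts as a hit.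

Side by side, the barrier in electronic energy above the separated molecules at ωB97M-V/def2-TZVP//B3LYP-D3(BJ)/def2-SVP in the gas phase of the substituted carbon at carbon path lies 1.7 kcal/mol above that of the substituted carbon at oxygen path. The substituted carbon at oxygen path is favoured over the substituted carbon at carbon path, of the paths computed. A second pair of numbers belongs beside these: the barrier in electronic energy above the separated molecules at B3LYP-D3(BJ)/def2-SVP in the gas phase on the substituted carbon at oxygen path, 7.2 kcal/mol, is lower than that on the substituted carbon at carbon path, 9.6 kcal/mol. Turning to the products of the two paths, the reaction energy in electronic energy between the separate, relaxed molecules of the two sides at ωB97M-V/def2-TZVP//B3LYP-D3(BJ)/def2-SVP in the gas phase on the substituted carbon at oxygen path, -56.3 kcal/mol, is lower than that on the substituted carbon at carbon path, -54.3 kcal/mol.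

What do the two transition states look like? Bond orders are Wiberg bond orders in the IAO basis and charges are IAO charges, at B3LYP-D3(BJ)/def2-SVP. A chemist asks straight away how far the new bonds have come on the way to the ring. The transition state is early in both paths, and the mean share of their change in bond order that the two forming bonds have made at the transition state of the substituted carbon at oxygen path, 30%, and that at the transition state of the substituted carbon at carbon path, 31%, are about the same.

Next come the two new bonds of each path, taken one against the other. C4-C8 and O7-C6 are about equally far along at the transition state of the substituted carbon at carbon path. Set beside that, at the transition state of the substituted carbon at oxygen path, C4-C6 is further along than O7-C8. As a single figure for each path, the synchronicity at the transition state of the substituted carbon at carbon path, 0.97, is larger than that at the transition state of the substituted carbon at oxygen path, 0.73.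

That leaves the atoms at the reacting ends of the first molecule. At the carbon end, the charge on C4 at the transition state of the substituted carbon at carbon path, -0.28 e, is more negative than that at the transition state of the substituted carbon at oxygen path, -0.25 e. At the oxygen end, the charge on O7 at the transition state of the substituted carbon at carbon path, -0.68 e, is more positive than that at the transition state of the substituted carbon at oxygen path, -0.75 e.

Does the charge on O7 at the transition state go along with the barrier here?

In this pair the lower barrier in electronic energy above the separated molecules at ωB97M-V/def2-TZVP//B3LYP-D3(BJ)/def2-SVP in the gas phase goes with the more negative charge on O7 at the transition state.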